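What sits on the reacting atoms? In `O=[CH:3][CH2:5]O` the formyl carbon C3 carries the carbonyl oxygen, and its neighbour C5 is a methylene carbon bearing a hydroxyl group. In `CO[CH:1]=[CH2:4]` the carbon C1 bears the methoxy group, and C4 is the unsubstituted methylene end of the double bond.

Which bonds have to change to reach `CO[CH:1]([CH2:4][CH:3]=O)[CH2:5]O`? C5-C1 forms and C3-C4 forms. C5-C3 breaks. C1-C4 drops to a single bond. No bond to hydrogen is touched. The four reacting carbons make up a ring of four atoms at the saddle point, while the product itself is an open chain.

What would one expect from the structures alone? The forecaster reasoned that the methoxy group should push electron density toward C4 and let C1 carry positive charge. It thought the carbonyl oxygen would make C3 the natural target for C4. The forecaster pictured the electron pair of C5-C3 being pushed onto C5 as the new contact at C3 tightens. It reasoned that C1 would be steadied by its oxygen neighbour and would therefore be in no hurry to bind C5. So the forecaster expected C5-C3 to be strongly stretched at the saddle point, and it expected C5-C1 to remain a long contact. It concluded that the breaking bond should be further along than C5-C1. The forecaster argued that a one-step exchange of a single bond and a double bond in a four-membered arrangement should be electronically costly, so it expected a very large barrier.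

How long are the three bonds at the saddle point? The calculation gives C5-C1 at 2.42 Å and C3-C4 at 1.60 Å and C5-C3 at 1.96 Å at the transition state. On the hydroxymethyl contact, the forecast of 2.30 Å for C5-C1 came out 0.12 Å too short, which counts as a hit. On the bond that held the aldehyde together, the forecast of 2.02 Å for C5-C3 came out 0.06 Å too long, which counts as a hit.

How far has each bond come? Here bond orders are Wiberg bond orders in the IAO basis and charges are IAO charges, at B3LYP-D3(BJ)/def2-SVP on the data set's geometries. The calculation gives a C3-C4 bond order of 0.82 at the transition state and a C5-C1 bond order of 0.21. Expressed as shares of the change, C3-C4 stands at 80% of its change in bond order, and C5-C1 stands at 21% of its change in bond order. For the two new bonds, at the transition state, C3-C4 is further along than C5-C1. For the breaking bond, C5-C3 stands at 45% of its change in bond order at the transition state. Set against the bond at C3, at the transition state, C5-C3 is less advanced than C3-C4. On the breaking bond against the contact at C1: the blind forecast that C5-C3 would be further along than C5-C1 at the transition state has the numbers leaning in its favour: they put C5-C3 ahead, though not by enough on every measure for a firm call.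

What has become of the former double bond? The calculation gives a C1-C4 bond order of 1.11 at the transition state.

Where does the charge sit in the four-membered ring? The calculation finds C1 with a charge of 0.19 e and C4 with a charge of -0.33 e. On the aldehyde side it finds C3 with a charge of 0.17 e and C5 with a charge of -0.13 e.

Which side does the saddle point look like? Over the whole set, on average the three forming and breaking bonds stand at 49% of their change in bond order, and the transition state is central.

How high is the barrier? A convention comes before any energy: unless something else is named, an energy here is an electronic energy at B3LYP-D3/TZVP in the gas phase, and a barrier is counted from the separate reactants, each as the data set optimised it on its own. The energies are the RGD1 data set's own, at B3LYP-D3/TZVP; the set assigned the saddle point to this reaction with a trained classifier and reports no path followed from it at a DFT level; bond orders and charges are ours, at B3LYP-D3(BJ)/def2-SVP on the data set's geometries. The calculation gives a barrier of 53.9 kcal/mol in electronic energy at B3LYP-D3/TZVP in the gas phase (above the separate reactants, each as the data set optimised it on its own). On the height, the blind forecast of 62.0 kcal/mol for the barrier in electronic energy at B3LYP-D3/TZVP in the gas phase (above the separate reactants, each as the data set optimised it on its own) came out 8.1 kcal/mol too high.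

How do the two sides compare? The calculation gives a reaction energy of -19.8 kcal/mol in electronic energy at B3LYP-D3/TZVP in the gas phase (between the molecules of the two sides, each as the data set optimised it on its own). For the way back it gives a reverse barrier of 73.7 kcal/mol in electronic energy at B3LYP-D3/TZVP in the gas phase (above the product as the data set optimised it on its own).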